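`O=S(=O)(C[C:3](c1ccsc1)=[O:4])c1ccccc1.[RuH:1]<-1<-2<-3<-4<-56(<-[NH2:5]CC[N]6S(c6ccc(cc6)C)(=O)=O)<-[c]6(C)[cH]1[c]5([cH]4[c]3([cH]26)C)C`

The organic partner is a ketone: its carbonyl carbon C3 is bonded to O4, to a thiophene ring and to a methylene carrying a phenylsulfonyl group, and the drawing gives it no bond to ruthenium. The step reads `O=S(=O)(C[C:3](c1ccsc1)=[O:4])c1ccccc1.[RuH:1]<-1<-2<-3<-4<-56(<-[NH2:5]CC[N]6S(c6ccc(cc6)C)(=O)=O)<-[c]6(C)[cH]1[c]5([cH]4[c]3([cH]26)C)C>>O=S(=O)(C[C@@H:3](c1ccsc1)[OH:4])c1ccccc1.[Ru:1]1<-2<-3<-4<-5<-6([N](S(=O)(c7ccc(cc7)C)=O)CC[NH:5]1)<-[cH]1[c]2(C)[cH]3[c]4([cH]6[c]51C)C`. What happens here is the reduction of a carbonyl group by a ruthenium hydride and the amine bound beside it. By the drawing, C3-H1 and O4-H5 form while Ru1-H1 and N5-H5 break. Coordinates and energies rest on the neural network potential OrbMol v2. What sits on the metal? The ligands of Ru1 at the start include mesitylene and a tosylated ethylenediamine. Ru1 also bears the hydride H1 and the amine nitrogen N5, which carries H5, while the sulfonyl-bearing nitrogen completes the chelate. At the start and at the end the two molecules make up one complex. This is one step of the cycle, from a complex treated as formed. In the arrangement computed, the aromatic ring on C3 faces the ring ligand of Ru1.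

The forecaster was given the structures, the type of step, the method and a remark on the start, but no number. The forecaster reasoned that the step was a concerted but uneven transfer, with H1 reaching C3 first and H5 passing from N5 to O4 later along the same path. It judged the start to be a hydrogen-bonded encounter minimum with little organisation left to pay for, and it expected a small barrier. It reasoned that the electron-withdrawing sulfonyl methylene made C3 more electrophilic and that the electron-rich hydride, helped by the methylated arene, was a good donor, while the thienyl ring cost a little as it lost conjugation. It also expected a modest attractive contact between the thienyl and mesitylene rings. It placed the saddle point early to middling on the hydride coordinate, with the metal-hydride bond stretched only modestly and the new carbon-hydrogen bond still long. It judged the amido fragment at the finish to be stabilised by donation from its nitrogen and by the sulfonamide chelate, with the alcohol still hydrogen-bonded to that nitrogen. With the ketone activated, it expected a mildly downhill step.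

What does the calculation give? OrbMol v2 was fitted to ωB97M-V/def2-TZVPD; a small network trained at this level on like steps corrected the electronic energies. Zero-point energy is left out of the electronic energies, while a hydrogen moves in this step. Numbers mean gas-phase electronic energy, counted from the starting minimum. The path crosses a saddle point 14.2 kcal/mol above the start. The barrier starts from a single conformer and arrangement of the partners, and a lower one may exist. For the barrier the guess was 6.0 kcal/mol, 8.2 kcal/mol too low. The second minimum sits 1.7 kcal/mol above the first. The finish then faces an activation barrier of 12.5 kcal/mol for the way back. On end minus start the forecaster offered -4.0 kcal/mol, which is 5.7 kcal/mol too low.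

How does the hydride side stand at the saddle point? At the top Ru1-H1 is 1.79 Å. The guess for Ru1-H1 at the transition state, 1.72 Å, came out 0.07 Å too short. C3-H1 is 1.38 Å at the top. The forecast of 1.55 Å for C3-H1 in the transition state lay 0.17 Å too long. The angle Ru1-H1-C3 measures 149° at the top. And the amine side? N5-H5 stands at 1.06 Å at the top. O4-H5 is 1.59 Å at the top. At the top the angle N5-H5-O4 comes to 157°. Which other bonds deserve a look? O4-C3 comes to 1.28 Å at the top. Ru1-N5 is 2.11 Å at the top.

What limits this picture? Bond lengths at the start and the end are left out, as too few were checked. A stop on the way, at an ion pair in which only the hydride has moved, is not ruled out by this method, and it would mean a second saddle point.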